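`COCC(COC)[S@@H+:8][SiH2-:7]`

Reading this as a synthetic chemist, I begin with what sits on the two reacting atoms. Sulfur S8 holds three partners: H8, silicon Si7 and a carbon that bears one hydrogen and two methoxymethyl arms. Each arm is a methylene group joined through oxygen to a methyl group. Si7 carries two further hydrogens. As drawn, S8 has a formal positive charge and Si7 a formal negative charge, and nothing else in the molecule carries a formal charge, so the molecule as a whole is neutral.

The step as drawn is `COCC(COC)[S@@H+:8][SiH2-:7]>>COCC(COC)[S:8][SiH3:7]`.

As drawn, from left to right, this step is a shift of a hydrogen from sulfur to silicon in the Lewis adduct of a silylene with a single thiol molecule, the second half of the insertion into the S-H bond, computed in the gas phase.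

Comparing the two sides, Si7-H8 forms and S8-H8 breaks. S8 and Si7 are joined on both sides. On the right, the formal charges are gone, S8 has two bonds, and Si7 has four, to S8 and three hydrogens. The carbon with its two methoxymethyl arms is drawn alike on both sides, and neither ether oxygen gains or loses a bond. H8 has to cross from S8 to Si7. For a chemist looking at this adduct, two things stay open at this stage: where the transition state stands on that crossing, and what height it has.

As a convention, unless something else is named, barriers are counted from the minimum at the reactant end of the path and given in electronic energy, in the gas phase, at B3LYP-D3(BJ)/def2-SVP. Throughout, by bond order is meant the Wiberg bond order in the IAO basis.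

The atom to watch is H8, with one distance to S8 and one to Si7. 6% into the stretch of the path in which the bonds change, the electronic energy at B3LYP-D3(BJ)/def2-SVP in the gas phase stands at 11.2 kcal/mol above the minimum at the reactant end of the path; Si7-H8 is 2.27 Å long (bond order 0.07), S8-H8 is 1.37 Å long (0.90). Along the path the bonds change in one stage.

Where does the transition state lie? The transition state lies at 63% of the stretch of the path in which the bonds change.

How high does it stand? The calculation comes to a barrier of 15.0 kcal/mol above the minimum at the reactant end of the path, in electronic energy at B3LYP-D3(BJ)/def2-SVP in the gas phase, set beside a barrier of 20.6 kcal/mol above the minimum at the reactant end of the path, in electronic energy at ωB97M-V/def2-TZVP//B3LYP-D3(BJ)/def2-SVP in the gas phase.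

How far have the two changing bonds moved at that saddle point? At the transition state the two forming and breaking bonds stand, on average, at 59% of their change in bond order; under 40% counts as early and over 60% as late, so it is central; the per cent of the stretch measures something else, the place on the way.

Now H8 once again, with Si7 and S8 as its two neighbours. 94% into the stretch of the path in which the bonds change, the electronic energy at B3LYP-D3(BJ)/def2-SVP in the gas phase stands at 9.6 kcal/mol above the minimum at the reactant end of the path; Si7-H8 is 1.51 Å long (bond order 0.85), S8-H8 is 1.99 Å long (0.13). The path goes on beyond the point at 94% of that stretch: the energy there is still 56.3 kcal/mol above the minimum at the product end of the path. The calculation gives a -46.7 kcal/mol reaction energy between the minima at the two ends of the path, in electronic energy at B3LYP-D3(BJ)/def2-SVP in the gas phase.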